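Question: which bonds between the labelled atoms are new in the product of this step, which are gone, and what sits at the atoms that react?

The reacting atoms of the reactant, `C/[N:9]=[C:4](\C1CC1)[CH-:2][N+:3]#[C:8]c1ccc(Cl)cc1`, are N9, which carries a methyl group, and C8, which carries a para-chlorophenyl group; the cyclopropyl group stands on C4, the atom next to N9. The product is `C[n:9]1[c:4](C2CC2)[cH:2][n:3][c:8]1-c1ccc(Cl)cc1`. The step drawn here, read from left to right, is a ring closure of a C-imidoyl nitrile ylide to an imidazole.

The reactant is an open chain of five atoms in the order N9, C4, C2, N3, C8. N9 and C4 share a double bond, C2 bears one hydrogen and the formal negative charge, N3 bears the formal positive charge, and N3 and C8 share a triple bond. The product is a five-membered ring that holds two nitrogen atoms and carries no formal charge. The new bond is C8-N9, which joins the two ends of the chain and closes the ring. No bond between labelled atoms is lost outright. The drawn bond pattern changes as well: C4-N9 drops to a single bond, C2-C4 rises to a double bond, and the triple bond C8-N3 is drawn as a double bond in the product. The ring atoms that carry the methyl group and the para-chlorophenyl group are directly bonded in the product.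

A reaction energy here is the product side's energy less the reactant side's, taken between the reactant and the product, each at its lowest located minimum; everything here is at B3LYP-D3(BJ)/def2-SVP in the gas phase, the geometries and harmonic frequencies too; in this class one molecule becomes another; 298.15 K, every species an ideal gas at 1 atm; the entropy term means minus the temperature times the entropy of the product side less that of the reactant side, so lost entropy shows as a plus. The correction of this step is +5.2 kcal/mol: its reaction energy is -61.7 kcal/mol in electronic energy and -56.5 kcal/mol in free energy. This correction is made of +2.1 kcal/mol in zero-point energy and thermal enthalpy and +3.1 kcal/mol in the entropy term. Leaving the class aside and counting all 17,607 computed steps in which one molecule becomes another, none larger than 26 non-hydrogen atoms, the middle one of the corrections is +0.1 kcal/mol; four in five stay between -1.6 kcal/mol and +3.1 kcal/mol; for any such step of a class not counted here the rule by the count of molecules lets the electronic reaction energy stand as the estimate; margin 3.0 kcal/mol. In this class by itself 77 steps are counted: a median correction of +4.9 kcal/mol, with four in five from +3.8 kcal/mol to +5.8 kcal/mol; the step told here stands inside that range. For a further step of the class: add 4.9 kcal/mol to its electronic reaction energy to obtain the one in free energy; margin 1.1 kcal/mol, the greatest distance from the median inside that range; at least four in five of the counted steps lie within it; both margins are on the correction between the two kinds of energy, neither on the level's own error. On this step the rule by the count of molecules adds nothing: -61.7 kcal/mol against -56.5 kcal/mol computed, 5.2 kcal/mol apart, outside the count's margin of 3.0 kcal/mol. By the class's rule the estimate is -61.7 kcal/mol plus 4.9 kcal/mol, or -56.8 kcal/mol: a gap of 0.3 kcal/mol to the computed -56.5 kcal/mol, inside that rule's margin of 1.1 kcal/mol; the nearer estimate is the class's.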